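The question is what barrier the step `CC(C)(C)[C@H]1C[C@@H:2]2[CH:7]=[N:3][C@@:6]1(C)[N:4]=[N:8]2>>CC(C)(C)[C@H]1C[CH:2]=[CH:7][N:3]=[C:6]1C.[N:8]#[N:4]` has, how long its two breaking bonds are at the transition state, and where on the path that transition state lies.

The forecaster could see the structures, the bonds that change, the level, the medium and what was asked; it could see no number of the calculation. Read off the drawing, the reactant holds a six-membered ring of C2, C7, N3, C6, the carbon bearing the tert-butyl group and a methylene. C6 also bears a methyl group, C2 bears a hydrogen, and C7 and N3 share a double bond. An azo bridge spans C2 and C6, with N4 on C6 and N8 on C2, so the frame is bicyclic. In the product C6-N4 and N8-C2 have broken and the bridge has left as dinitrogen. C6-N3 rises to a double bond, C2-C7 rises to a double bond and C7-N3 drops to a single bond. The six-membered ring remains, with its methyl group on C6 and its tert-butyl group in place.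

The step drawn here, read from left to right, is a retro-Diels-Alder loss of dinitrogen from the bicyclic adduct of an azine and an alkene.

The forecaster reasoned that the driving force should be strong. It expected the new nitrogen-nitrogen triple bond and an emerging conjugated diene to supply that force. The forecaster thought that the transition state should already feel the developing conjugation. It expected the loss of dinitrogen to be fairly easy on that account. It judged that a real barrier should still remain.

The two breaking bonds were not expected to be equivalent. The forecaster expected the methyl group on C6 and the neighbouring N3 to stabilise incipient radical or cationic character there better than at C2. The forecaster concluded that C6-N4 should be the longer of the two at the transition state, with the breaking asynchronous. The forecaster pictured the breaking bonds as clearly stretched at that point, with the diene and the triple bond of dinitrogen only partly formed. It concluded that the transition state should sit midway along the path, a central one.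

How high is the climb? For the energies of this step, the level is M06-2X/def2-TZVP//B3LYP-D3(BJ)/def2-SVP in the gas phase and the energies are given in electronic energy, unless something else is named; a barrier is counted from the minimum at the reactant end of the path. The calculation gives a barrier in electronic energy above the minimum at the reactant end of the path at M06-2X/def2-TZVP//B3LYP-D3(BJ)/def2-SVP in the gas phase that comes to 9.7 kcal/mol. The blind forecast of 27.0 kcal/mol for the barrier in electronic energy above the minimum at the reactant end of the path at M06-2X/def2-TZVP//B3LYP-D3(BJ)/def2-SVP in the gas phase lies 17.3 kcal/mol over the calculated value. The energy of the whole step comes next, and the path ends with a reaction energy of -35.7 kcal/mol in electronic energy between the minima at the two ends of the path at M06-2X/def2-TZVP//B3LYP-D3(BJ)/def2-SVP in the gas phase.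

The next matter is the two bonds that break, each taken in turn. The bond at C6 goes from C6-N4 measuring 1.51 Å at the reactant end of the path to C6-N4 measuring 1.81 Å at the transition state. The forecast of 2.15 Å for C6-N4 is 0.34 Å longer than the calculated value. The bond at C2 goes from N8-C2 measuring 1.51 Å at the reactant end of the path to N8-C2 measuring 1.85 Å at the transition state. The forecast of 2.05 Å for N8-C2 is 0.20 Å longer than the calculated value.

The last matter is the place of the transition state on the path, and the motion at the saddle point opens it. The optimised structure has a single imaginary frequency of 509i cm-1. C6-N4 makes up 44% of the stretching of the two breaking bonds in the imaginary mode, and N8-C2 makes up 56% of the stretching of the two breaking bonds in the imaginary mode. Along the path the bonds change in one stage, and along the path N8-C2 and C6-N4 change together.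

For the bonds themselves, charges are IAO charges and bond orders are Wiberg bond orders in the IAO basis, at B3LYP-D3(BJ)/def2-SVP. The breaking pair shows a C6-N4 bond order of 0.57 at the transition state and an N8-C2 bond order of 0.56. In the ring the transition state shows a C6-N3 bond order of 1.24, a C2-C7 bond order of 1.24 and a C7-N3 bond order of 1.59. Within the bridge stands an N4-N8 bond order of 2.33. C6-N4 stands at 39% of its change in bond order, and N8-C2 stands at 40% of its change in bond order. At the transition state, N8-C2 and C6-N4 are about equally far along, with a synchronicity of 0.98 at the transition state. The two breaking bonds have made 39% of their change in bond order on average at the transition state. The blind forecast that the transition state would be central does not hold: the transition state is early.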